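Draw the two reactants side by side, `C/[N:4]=[C:7](\C[Si](C)(C)C)[O:3][C:5](C)=O` and `C/[N:4]=[C:7](/[O:3][C:5](C)=O)c1ccc(C#N)cc1`, and the working part is the same in both: a methyl group on N4, a double bond from N4 to C7, and on C7 an oxygen, O3, that carries the acetyl group through its carbonyl carbon C5. The acetyl group has to move from O3 to N4. N4-C5 forms and O3-C5 breaks, while C7-O3 rises to a double bond and C7-N4 drops to a single bond. Only one thing is changed: the group on C7, (trimethylsilyl)methyl in one member and 4-cyanophenyl in the other. That group sits on the atom joined to both O3 and N4, next to the atoms that gain and lose a bond to C5.

From the structures alone, the forecaster reasoned that the (trimethylsilyl)methyl group would push electron density into the carbon-nitrogen double bond and make N4 a better nucleophile toward C5. The forecaster expected the 4-cyanophenyl group to pull electron density away from C7 and N4, and that should make the attack on C5 harder. The ring should also be conjugated with the carbon-nitrogen double bond, and that would settle its reactant relative to the transition state. The forecaster concluded that the (trimethylsilyl)methyl member should have the lower barrier, and it guessed a figure for the gap.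

Barriers are counted from the reactant at its lowest located minimum; unless something else is named they are given in electronic energy, in the gas phase, at ωB97M-V/def2-TZVP//B3LYP-D3(BJ)/def2-SVP. The blind forecast that the (trimethylsilyl)methyl member would have the lower barrier holds: the barrier in electronic energy above the reactant at its lowest located minimum at ωB97M-V/def2-TZVP//B3LYP-D3(BJ)/def2-SVP in the gas phase for the (trimethylsilyl)methyl member, 18.7 kcal/mol, is lower than that for the 4-cyanophenyl member, 20.4 kcal/mol. On the size of the gap, the blind forecast of 2.5 kcal/mol for the gap by which the (trimethylsilyl)methyl member would lie below the other, both barriers taken in electronic energy above the reactant at its lowest located minimum at ωB97M-V/def2-TZVP//B3LYP-D3(BJ)/def2-SVP in the gas phase, came out 0.8 kcal/mol too large, which counts as a hit. In the calculation, the barrier in electronic energy above the reactant at its lowest located minimum at ωB97M-V/def2-TZVP//B3LYP-D3(BJ)/def2-SVP in the gas phase of the (trimethylsilyl)methyl member lies 1.7 kcal/mol below that of the 4-cyanophenyl member.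

Now to the two transition states. By bond order is meant the Wiberg bond order in the IAO basis, by charge the IAO charge, at B3LYP-D3(BJ)/def2-SVP. The bond to ask about is the new one, N4-C5, then the breaking O3-C5, then the charges on the atoms at either end of them. The two members are about the same in the share of its change in bond order that N4-C5 has made, the share of its change in bond order that O3-C5 has made, the charge on N4, the charge on O3 and the charge on C5, all at the transition state. As for the position along the path, the transition state is central in both members.

Each step ends with C5 on N4 and a carbonyl at C7, in `CC(=O)N(C)C(=O)C[Si](C)(C)C` and `CC(=O)N(C)C(=O)c1ccc(C#N)cc1`. At that end of the path, the reaction energy in electronic energy between the separate, relaxed molecules of the two sides at ωB97M-V/def2-TZVP//B3LYP-D3(BJ)/def2-SVP in the gas phase for the 4-cyanophenyl member, -15.4 kcal/mol, is higher than that for the (trimethylsilyl)methyl member, -16.8 kcal/mol.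

One further look at the two barriers comes from the method behind the geometries. The barrier in electronic energy above the reactant at its lowest located minimum at B3LYP-D3(BJ)/def2-SVP in the gas phase for the 4-cyanophenyl member, 17.8 kcal/mol, and that for the (trimethylsilyl)methyl member, 17.7 kcal/mol, are about the same.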